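Bonds to make and break, by label, for the reaction `FC(F)(F)c1cccc([C:6]([CH:7]=[C:9]=[O:10])=[O:4])c1.C[C:2](C(F)(F)F)=[O:5]>>C[C@:2]1(C(F)(F)F)[O:4][C:6](c2cccc(C(F)(F)F)c2)=[CH:7][C:9](=[O:10])[O:5]1`: O4-C2 and C9-O5 are made, and none is broken outright. As drawn, from left to right, this step is a [4+2] cycloaddition of an alpha-oxoketene with a carbonyl compound to a 1,3-dioxin-4-one.

Notes to self, starting with the two molecules. `[O:10]=[C:9]=[CH:7][C:6](=[O:4])c1cccc(C(F)(F)F)c1` is the alpha-oxoketene. C6 is a ketone carbon, double-bonded to O4. C7 is the next carbon along the chain and carries one hydrogen. C9 is the ketene carbon, double-bonded to both C7 and O10. `C[C:2](=[O:5])C(F)(F)F` is trifluoroacetone, and its carbonyl is C2 double-bonded to O5.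

Both new bonds join the two molecules. O4 of the ketene bonds to C2 of the ketone, and O5 of the ketone bonds to C9 of the ketene. The chain of O4, C6, C7 and C9 thus gets closed by the pair C2 and O5.

The bookkeeping on the remaining bonds, as drawn: C6-C7 rises to a double bond. O4-C6 drops to a single bond. C7-C9 drops to a single bond. C2-O5 drops to a single bond. O10 stays on C9, drawn as a carbonyl oxygen on both sides.

Now what sits on the reacting atoms. C2 carries a methyl group and a trifluoromethyl group. Both stay on it in the product, where C2 is bonded to O4 and O5 as well and is drawn as a stereocentre. C6 carries the aryl group, a benzene ring with a trifluoromethyl group meta to C6. C7 carries its one hydrogen. C9 carries no carbon group beyond C7. O4 and O5 have no substituent in the starting molecules.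

The product is `C[C@@:2]1(C(F)(F)F)[O:5][C:9](=[O:10])[CH:7]=[C:6](c2cccc(C(F)(F)F)c2)[O:4]1`. Its ring has six members; walking round it gives C2, O4, C6, C7, C9, O5 and back to C2. The ring double bond is C6-C7, with the aryl group on C6 and the hydrogen on C7. The ring carbonyl is at C9, with O10 outside the ring. C2 is the carbon between the two ring oxygens O4 and O5.

Counted from the complex of the two partners, the energies are electronic, at B3LYP-D3(BJ)/def2-SVP in the gas phase; how far a bond has come is measured by the share made of its change in Wiberg bond order from end to end of the path. The step has a barrier of 5.3 kcal/mol and a reaction energy of -23.4 kcal/mol. The saddle point has O4-C2 at 2.05 Å (bond order 0.24) and C9-O5 at 2.04 Å (bond order 0.23). There the two forming bonds have come 24% of their way on the mean; in its class, 91 steps computed alike, the median is 24% and eight of ten lie between 21% and 31%: this step lies inside that span. Cut in two at their median reaction energy, -23.1 kcal/mol, these steps part so: the more downhill half has its saddle points at a median of 23%, the other half at 27%: in this class the bonds have come less far at the saddle points of the more downhill steps; this step is of the more downhill half. From class to class: of the 116 classes computed alike, the third whose median reaction energies are the most downhill (-107.7 kcal/mol to -31.9 kcal/mol) has its classes' saddle points at a median of 27%, the middle third 40%, the third at the uphill end (-6.0 kcal/mol to +37.8 kcal/mol) 51%; this step's class, at -23.1 kcal/mol, is of the middle third; for related steps textbooks know this direction, the more downhill the earlier the saddle point, as the Hammond postulate. In this step's class the bonds have come within 7 points of the class's median in eight of ten or more of the steps: so much to allow for on a next step of the class; less far the more downhill that next step is.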